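Exam question: what happens, bond by bond, in the step `COc1cccc(CC[S@@H+:3][SiH2-:9])c1>>COc1cccc(CC[S:3][SiH3:9])c1`, and what does it cost in energy?

How far has H3 travelled from S3 towards Si9 at the saddle point?

As drawn, from left to right, this step is a shift of a hydrogen from sulfur to silicon in the Lewis adduct of a silylene with a single thiol molecule, the second half of the insertion into the S-H bond, computed in the gas phase.

The drawn reactant has S3 bonded to H3, to Si9 and to a two-carbon chain, and that chain ends on a benzene ring with a methoxy group. S3 bears the formal positive charge. Si9, with two further hydrogens, bears the formal negative charge. The drawn product has no formal charges, and Si9 now holds three hydrogens. As drawn, Si9-H3 forms and S3-H3 breaks, one bond of each kind. The chain, the ring and the methoxy group are drawn alike on both sides. Three questions stand open. Has one of the two bonds come further than the other at the saddle point? Where does the drawn pair of formal charges go? How high is the climb, and where does the step end?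

The path starts with S3-H3 measuring 1.35 Å at the reactant end of the path and ends with Si9-H3 measuring 1.49 Å at the product end of the path. The optimised saddle point has a single imaginary frequency of 911i cm-1 and Si9-H3 at 1.64 Å and S3-H3 at 1.66 Å at the transition state.

Bond orders give the progress of each bond. Charges are IAO charges and bond orders are Wiberg bond orders in the IAO basis, at B3LYP-D3(BJ)/def2-SVP. In these terms, the saddle point holds an Si9-H3 bond order of 0.55 at the transition state and an S3-H3 bond order of 0.41. Against the two ends of the path, Si9-H3 has made 60% of its change in bond order, and S3-H3 has made 60% of its change in bond order. S3-H3 and Si9-H3 are about equally far along at the transition state. The calculation assigns a synchronicity of 1.00 at the transition state. This is a late transition state, and the path has a single stage. Si9-S3 is drawn single on both sides; the saddle point carries an Si9-S3 bond order of 0.77 at the transition state.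

Turning to the drawn charges, the path starts with a charge of 0.21 e on S3 at the reactant end of the path and a charge of -0.06 e on Si9. Next come a charge of -0.06 e on S3 at the transition state and a charge of 0.19 e on Si9. H3 carries a charge of 0.08 e on H3 at the reactant end of the path and then a charge of 0.06 e on H3 at the transition state.

Now the energy. Unless the sentence names something else, read every energy as electronic energy at ωB97M-V/def2-TZVP on geometries from B3LYP-D3(BJ)/def2-SVP in the gas phase and every barrier as measured from the minimum at the reactant end of the path. The climb to the saddle point comes out as an 18.4 kcal/mol barrier above the minimum at the reactant end of the path, in electronic energy at ωB97M-V/def2-TZVP//B3LYP-D3(BJ)/def2-SVP in the gas phase. The step closes with a reaction energy that comes to -47.1 kcal/mol between the minima at the two ends of the path, in electronic energy at ωB97M-V/def2-TZVP//B3LYP-D3(BJ)/def2-SVP in the gas phase.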